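A: These are the structures the forecaster saw: `CC[C:2](=[O:1])[N:7](C)[Si:3](C)(C)C>>CC/[C:2]([O:1][Si:3](C)(C)C)=[N:7]\C`. It thought first of the silicon, which would leave N7 for O1 within the one molecule.

B: As drawn, from left to right, this step is a 1,3-shift of a silyl group from nitrogen to oxygen.

A: The forecaster reasoned that no bond to carbon would be made or broken. It assumed that the heavy-atom skeleton would stay in place, and it reasoned that only the silicon would migrate.

B: How would the silicon cross from one atom to the other?

A: The forecaster pictured one concerted transfer with silicon bound to N7 and O1 at once. It expected a roughly trigonal-bipyramidal silicon, with both of those atoms apical and the three methyl groups around the equator, but that placement is mistaken, since N7 and O1 are both bonded to C2 and cannot lie opposite each other across silicon. It reasoned that silicon should tolerate this expanded coordination well. It thought this shift should be far easier than the analogous migration of a carbon group.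

B: And what would that passage cost?

A: The forecaster judged that the methyl on N7 and the ethyl on C2 would neither help nor hinder the transfer much. It thought the three methyls on silicon would matter only slightly. It argued that the lone pair on nitrogen would already lean toward oxygen. It concluded that oxygen should then reach silicon at no great cost. It reasoned that closing the ring through N7, C2, O1 and silicon would be the main contributor to the barrier. From these points the forecaster inferred one figure for that barrier.

B: Would the two bonds at silicon look alike at the top of the path?

A: The forecaster assumed that the silyl compounds on the two sides should be close in energy. It inferred that the transition state should be roughly symmetric and central on the path. It expected both bonds to silicon to be stretched beyond their normal lengths. It guessed that Si3-N7 should be somewhat longer there than Si3-O1, with silicon near the middle.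

B: Is there a true saddle point, with one mode across?

A: The calculation locates one with a single imaginary frequency of 166i cm-1.

B: Where does the bond to nitrogen stand?

A: The optimised structures have an Si3-N7 distance of 1.81 Å at the reactant end of the path and an Si3-N7 distance of 2.05 Å at the transition state. The forecast of 2.15 Å for Si3-N7 is 0.10 Å longer than the calculated value and counts as a hit.

B: And the bond to oxygen?

A: Here the path carries an Si3-O1 distance of 1.72 Å at the product end of the path and an Si3-O1 distance of 1.98 Å at the transition state. The forecast of 2.00 Å for Si3-O1 is 0.02 Å longer than the calculated value and counts as a hit.

B: What do the bonds look like electronically at that point?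

A: Charges are IAO charges and bond orders are Wiberg bond orders in the IAO basis, at B3LYP-D3(BJ)/def2-SVP. The saddle point carries a bond order of 0.42 for Si3-O1 at the transition state and a bond order of 0.45 for Si3-N7. Inside the unit that links N7 to O1 it has a bond order of 1.54 for N7-C2 and a bond order of 1.30 for C2-O1.

B: And the charges on the atoms that take part?

A: Silicon has 1.19 e on Si3 at the reactant end of the path and 1.21 e on Si3 at the transition state. The nitrogen has -0.43 e on N7 at the reactant end of the path and -0.36 e on N7 at the transition state. The oxygen has -0.50 e on O1 at the reactant end of the path and -0.54 e on O1 at the transition state.

B: How far along the way between the two ends do the bonds stand?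

A: Si3-O1 has covered 57% of the way to its product bond order, and Si3-N7 has covered 43% of the way to its product bond order. On average the two forming and breaking bonds stand at 50% of their change in bond order. The blind forecast that the transition state would be central holds: the transition state is central.

B: Now the energy. How do the two ends compare?

A: Energies are given in electronic energy at ωB97M-V/def2-TZVP//B3LYP-D3(BJ)/def2-SVP in the gas phase, unless something else is named, and a barrier is counted from the minimum at the reactant end of the path. The step has a reaction energy in electronic energy between the minima at the two ends of the path at ωB97M-V/def2-TZVP//B3LYP-D3(BJ)/def2-SVP in the gas phase that comes to 3.3 kcal/mol. At this level these minima lie further apart in energy than the forecaster assumed.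

B: And the climb, level by level?

A: Keeping the structures of the saddle point and of the minima on both sides as B3LYP-D3(BJ)/def2-SVP gave them, the barrier in electronic energy above the minimum at the reactant end of the path in the gas phase is 18.3 kcal/mol at B3LYP-D3(BJ)/def2-SVP, 16.2 kcal/mol at B3LYP/6-31G(d), 17.7 kcal/mol at B3LYP-D3(BJ)/def2-TZVP, 17.7 kcal/mol at ωB97X-D/def2-TZVP and 16.2 kcal/mol at ωB97M-V/def2-TZVP. The blind forecast of 25.0 kcal/mol for the barrier in electronic energy above the minimum at the reactant end of the path at ωB97M-V/def2-TZVP//B3LYP-D3(BJ)/def2-SVP in the gas phase lies 8.8 kcal/mol over the calculated value.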